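`C[B:5](C)[CH2:8]/[CH:9]=[CH:3]\C(F)(F)F`

Two methyl groups and a methylene carbon, C8, are bonded to boron B5 in the starting material, `C[B:5](C)[CH2:8]/[CH:9]=[CH:3]\C(F)(F)F`. Next to C8 stands C9, which shares a double bond with C3. C3 holds one hydrogen and the trifluoromethyl group, and that group and C8 are drawn cis across the double bond. The other side of the step is `C[B:5](C)[C@@H:3](C(F)(F)F)[CH:9]=[CH2:8]`. As drawn, from left to right, this step is a 1,3-borotropic shift of an allylboron compound.

The product is an isomer of the starting material, again one open chain of three carbons with boron on an end carbon. Its boron is bonded to C3, so this carbon bears four different groups: boron, the trifluoromethyl group, a hydrogen and C9. The drawing gives C3 a defined configuration. C9 and C8 make up a vinyl group, with C8 as a terminal methylene carbon. On the product side the new bond is B5-C3, and B5-C8 breaks. Boron passes from C8 to C3, from one end of the chain to the other. C8-C9 rises to a double bond, and C9-C3 drops to a single bond. One molecule goes in and one molecule comes out.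

All energies are electronic energies in the gas phase; by reaction energy is meant the difference between the reactant and the product, each at its lowest located minimum; only the level of the energy changes: the geometries are those of B3LYP-D3(BJ)/def2-SVP. This step's reaction energy reads -0.2 kcal/mol at B3LYP/def2-SVP and -0.9 kcal/mol at B3LYP-D3(BJ)/def2-SVP, a shift of -0.7 kcal/mol. Among the 211 steps counted for this class, the median shift is -1.9 kcal/mol, with eight of ten between -2.9 kcal/mol and -0.8 kcal/mol; among those counted, this step lies over that span. On a further step of the class, take 1.9 kcal/mol off the value at B3LYP/def2-SVP, and the result estimates its reaction energy at B3LYP-D3(BJ)/def2-SVP, allowing 1.1 kcal/mol, that span's farthest reach from its median; the margin tells how well the one level can stand in for the other in this class, not how accurate either is. This step by the rule: -0.2 kcal/mol less 1.9 kcal/mol comes to -2.1 kcal/mol, against -0.9 kcal/mol at B3LYP-D3(BJ)/def2-SVP; the difference, 1.2 kcal/mol, is outside the margin.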